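Student: In the step `FC(F)[N+:9](=[CH2:7])[CH-:5][C:6]1=[C:1]([CH3:2])CCCC1>>FC(F)[N:9]([CH3:7])/[CH:5]=[C:6]1/CCCC[C:1]1=[CH2:2]`, which bonds really change, and how high is the barrier?

Tutor: Start with the bonds that have to be made and broken: H2-C7 forms and H2-C2 breaks. So one hydrogen, H2, leaves the methyl carbon C2 and ends up on the methylene carbon C7. Now read the rest of the drawing. The ring in the reactant has six members. C2 sits on the ring carbon C1, and C1 is double-bonded to the ring carbon C6. C6 carries C5, and C5 is bonded to N9, which holds the difluoromethyl group and is double-bonded to C7. On the left, N9 bears a formal plus charge and C5 a formal minus charge; on the right, both formal charges are gone. The drawing also demands changes in the skeleton: C2-C1 rises to a double bond, C1-C6 drops to a single bond, C6-C5 rises to a double bond, and N9-C7 drops to a single bond.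

The step drawn here, read from left to right, is a [1,6] shift of hydrogen from a methyl group, cis to the dipole on the far carbon of the vinyl group, to the methylene end of a vinyl azomethine ylide, giving an N-methyl-1-aminodiene.

Three questions are open. How far have the two bonds to H2 come at the saddle point? Which end of the path does that point lie closer to? Does H2 carry a different charge there than in the reactant?

These questions call for bond orders and charges, and here charges are IAO charges and bond orders are Wiberg bond orders in the IAO basis, at B3LYP-D3(BJ)/def2-SVP. The optimised saddle point has H2-C7 at 1.62 Å and H2-C2 at 1.22 Å at the transition state. For comparison, the path has H2-C2 at 1.12 Å at the reactant end of the path and H2-C7 at 1.10 Å at the product end of the path. In bond orders, the calculation shows a bond order of 0.27 for H2-C7 at the transition state and a bond order of 0.67 for H2-C2. H2-C7 has covered 24% of the way to its product bond order, and H2-C2 has covered 25% of the way to its product bond order. H2-C2 and H2-C7 are about equally far along at the transition state. The saddle point is early, and the two forming and breaking bonds have made 24% of their change in bond order on average at the transition state.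

What of the skeleton at this point? Next to the ring, the saddle point has a bond order of 1.37 for C6-C5 and, within the ring, a bond order of 1.46 for C1-C6. At the two outer bonds, it has a bond order of 1.22 for C2-C1 and a bond order of 1.23 for N9-C7. Along the path the bonds change in one stage.

For the migrating atom, the calculation has H2 with a charge of 0.13 e at the reactant end of the path and H2 with a charge of 0.14 e at the transition state.

That leaves your question on height. What follows is free energy (harmonic, 1 M) at ωB97M-V/def2-TZVP on geometries from B3LYP-D3(BJ)/def2-SVP in the gas phase, with each barrier counted from the reactant at its lowest located minimum, wherever nothing else is named. The step has a barrier that comes to 5.7 kcal/mol above the reactant at its lowest located minimum, in free energy (harmonic, 1 M) at ωB97M-V/def2-TZVP//B3LYP-D3(BJ)/def2-SVP in the gas phase. It closes with a reaction energy that comes to -34.2 kcal/mol between the reactant and the product, each at its lowest located minimum, in free energy (harmonic, 1 M) at ωB97M-V/def2-TZVP//B3LYP-D3(BJ)/def2-SVP in the gas phase.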